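Which numbers can be quoted as the barrier of the step `[CH:7]#[N+:5][CH2-:9].C[C:8](C)=[N:2]c1ccco1>>C[C:8]1(C)[CH:7]=[N:5][CH2:9][N:2]1c1ccco1`?

Two bonds form, C7-C8 and C9-N2, and none breaks as drawn. C8-N2 drops to a single bond, and C7-N5 drops from a triple to a double bond. C8 keeps its two methyl groups and N2 keeps its furan ring. The product carries a five-membered ring.

As drawn, from left to right, this step is a 1,3-dipolar cycloaddition of a nitrile ylide to an imine.

The step passes through one saddle point, yet several numbers can describe its height. How high does that point stand in bare electronic energy? What happens to the number as each further term of the energy enters? From which starting point is the count made? And where does the step lead?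

Throughout, energies are given in electronic energy at ωB97M-V/def2-TZVP//B3LYP-D3(BJ)/def2-SVP in the gas phase and a barrier is counted from the separated molecules, unless something else is named. The calculation gives the step a 6.5 kcal/mol barrier in electronic energy above the separated molecules at ωB97M-V/def2-TZVP//B3LYP-D3(BJ)/def2-SVP in the gas phase. Every further value starts from this one.

Zero-point energy is the first term to enter. The step then has a 7.8 kcal/mol barrier in electronic energy with zero-point energy above the separated molecules at ωB97M-V/def2-TZVP//B3LYP-D3(BJ)/def2-SVP in the gas phase. As a shift, going from electronic energy to electronic energy with zero-point energy at B3LYP-D3(BJ)/def2-SVP in the gas phase raises the barrier, counted from the separated molecules, by 1.3 kcal/mol.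

The enthalpy of activation is the difference in enthalpy between the saddle point and the starting point, with the vibrational energy and the thermal energy of the molecules included. For this step the computed value is a 7.3 kcal/mol barrier in enthalpy above the separated molecules at ωB97M-V/def2-TZVP//B3LYP-D3(BJ)/def2-SVP in the gas phase. As a shift, going from electronic energy to enthalpy at B3LYP-D3(BJ)/def2-SVP in the gas phase moves the barrier, counted from the separated molecules, by 0.8 kcal/mol: the two values count as about the same.

Free energy is the next kind. The harmonic treatment gives a 19.9 kcal/mol barrier in free energy (harmonic, 1 atm) above the separated molecules at ωB97M-V/def2-TZVP//B3LYP-D3(BJ)/def2-SVP in the gas phase. With the low modes treated after Grimme, the step has a 20.3 kcal/mol barrier in free energy (low modes after Grimme, 1 atm) above the separated molecules at ωB97M-V/def2-TZVP//B3LYP-D3(BJ)/def2-SVP in the gas phase.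

The standard state is the remaining choice within free energy. The harmonic treatment then gives an 18.0 kcal/mol barrier in free energy (harmonic, 1 M) above the separated molecules at ωB97M-V/def2-TZVP//B3LYP-D3(BJ)/def2-SVP in the gas phase. The treatment after Grimme gives an 18.4 kcal/mol barrier in free energy (low modes after Grimme, 1 M) above the separated molecules at ωB97M-V/def2-TZVP//B3LYP-D3(BJ)/def2-SVP in the gas phase.

From where is the barrier counted? A second zero gives an 11.8 kcal/mol barrier in electronic energy above the complex of the two partners at ωB97M-V/def2-TZVP//B3LYP-D3(BJ)/def2-SVP in the gas phase. In harmonic free energy, the same zero gives a 15.7 kcal/mol barrier in free energy (harmonic, 1 M) above the complex of the two partners at ωB97M-V/def2-TZVP//B3LYP-D3(BJ)/def2-SVP in the gas phase.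

How far apart do the two zeros lie at the level of the geometries? Counted from the complex of the two partners the barrier in electronic energy at B3LYP-D3(BJ)/def2-SVP in the gas phase is 5.9 kcal/mol higher than counted from the separated molecules. One caution: in a basis of this size each partner borrows the other's basis functions once the two are close, which lowers the complex and the transition state by a few kcal/mol against the separated molecules (basis-set superposition).

Where does the step lead? The step has a reaction energy that comes to -59.4 kcal/mol in electronic energy between the minima at the two ends of the path at ωB97M-V/def2-TZVP//B3LYP-D3(BJ)/def2-SVP in the gas phase. The path also shows a reaction energy that comes to -51.3 kcal/mol in electronic energy between the minima at the two ends of the path at B3LYP-D3(BJ)/def2-SVP in the gas phase.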